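`COC(=O)[C:1](C)=[N+:7]=[N-:2].c1cncc(C[C:6]#[CH:8])c1`

Five atoms, one ring: C1, N7, N2, C6 and C8. That ring is where I look. I write the step out as drawn: `COC(=O)[C:1](C)=[N+:7]=[N-:2].c1cncc(C[C:6]#[CH:8])c1>>COC(=O)[C@@:1]1(C)[N:7]=[N:2][C:6](Cc2cccnc2)=[CH:8]1`

The step drawn here, read from left to right, is a 1,3-dipolar cycloaddition of a diazo compound to an alkyne.

I take the structures one at a time. The diazo compound is `COC(=O)[C:1](C)=[N+:7]=[N-:2]`. C1 bears a methyl group and the ester group, and it is bonded to N7. N7 carries the formal positive charge. N2, at the end of the chain, carries the formal negative charge. So C1 and N2 are the two ends of the three-atom chain C1, N7, N2.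

The alkyne is `c1cncc(C[C:6]#[CH:8])c1`. C8 is its terminal carbon and carries the hydrogen. C6 carries a methylene group, and that methylene group links to the pyridine ring.

The product is `COC(=O)[C@]1(C)C=C(Cc2cccnc2)N=N1`. Its new ring has five members, two of them nitrogen.

Now I do the bookkeeping and commit to it. Two bonds form: C1-C8 and N2-C6. C1-N7 drops to a single bond. The triple bond C8-C6 ends as a double bond in the drawn structure. The drawing has N7-N2 double on both sides.

I fix my terms before I touch a number. The setting, unless another is named: electronic energy, B3LYP-D3(BJ)/def2-SVP, the gas phase, with a barrier measured from the complex of the two partners. By bond order is meant the Wiberg bond order in the IAO basis, by charge the IAO charge.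

I put my eye on C1 and C8, then on N2 and C6. 1% into the stretch of the path in which the bonds change, the electronic energy at B3LYP-D3(BJ)/def2-SVP in the gas phase stands at 11.1 kcal/mol above the complex of the two partners; C1-C8 is 2.56 Å long (bond order 0.06), N2-C6 is 2.59 Å long (0.05).

Where does the transition state lie? The transition state is reached at 34% of the stretch of the path in which the bonds change.

How high does it stand? The climb comes out as a barrier of 21.0 kcal/mol above the complex of the two partners, in electronic energy at B3LYP-D3(BJ)/def2-SVP in the gas phase. On the same geometry I also have a barrier of 22.8 kcal/mol above the complex of the two partners, in electronic energy at ωB97M-V/def2-TZVP//B3LYP-D3(BJ)/def2-SVP in the gas phase.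

How far have the two forming bonds come at that saddle point? The two forming bonds have made 29% of their change in bond order at the transition state, on average: by that measure (under 40% early, over 60% late) it is early; where it lies on the way, in per cent of the stretch, is another measure.

In the optimised transition state the ester carbonyl on C1 is s-trans: its oxygen lies on the side of its bond to C1 away from the double bond C1-N7.

The path has a single stage.

I turn to the same atoms again: C1 with C8, N2 with C6. 97% into the stretch of the path in which the bonds change, the electronic energy at B3LYP-D3(BJ)/def2-SVP in the gas phase stands at 30.0 kcal/mol below the complex of the two partners; C1-C8 is 1.57 Å long (bond order 0.96), N2-C6 is 1.55 Å long (0.98).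

The point at 97% of that stretch is not the path's end: its energy stands 8.4 kcal/mol above the minimum at the product end of the path. The step has a reaction energy that comes to -38.4 kcal/mol between the minima at the two ends of the path, in electronic energy at B3LYP-D3(BJ)/def2-SVP in the gas phase.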